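In `C/[CH:4]=[C:1](/C)N.[H]/N=[CH:6]\[NH:5]C>>[H]/N=[CH:6]\[C@:1](C)(N)[C@H:4](C)[NH:5]C`, C6-C1 and N5-C4 have to be made and N5-C6 has to be broken: what does the barrier of a step like this come to, and how closely can I estimate it for a further one?

The steps of one class all share one pattern of changing bonds between the same elements; in this step a carbon-carbon bond forms, a carbon-nitrogen bond forms, a carbon-nitrogen bond breaks and a carbon-carbon double bond becomes a single bond; the members are steps that start from two molecules, taken from a public data set and computed anew. Membership goes by the changing bonds and by which of them share an atom, not by what else the molecules bear; the largest member has 10 non-hydrogen atoms.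

The step starts from two small open-chain molecules. One of them, `C/[CH:4]=[C:1](/C)N`, has a carbon-carbon double bond between C1 and C4. C1 bears a methyl group and an amino group, and C4 bears a methyl group and one hydrogen. The other, `[H]/N=[CH:6]\[NH:5]C`, is built around C6, which bears one hydrogen, is doubly bonded to an imine nitrogen that carries a hydrogen of its own, and is singly bonded to N5. N5 bears a methyl group and one hydrogen. C6-C1 forms between the two molecules, and N5-C4 forms between them in the same step. N5-C6 breaks, and C1-C4 drops to a single bond. At the saddle point C1, C4, N5 and C6 make up a ring of four atoms. The product `[H]/N=[CH:6]\[C@:1](C)(N)[C@H:4](C)[NH:5]C` is an open chain with the new bonds C6-C1 and N5-C4: C1 now has four non-hydrogen neighbours, C4 bears N5, C6 bears C1 in place of N5, and both C1 and C4 are drawn as stereocentres.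

In this class two molecules meet at the saddle point; its barriers here are measured from the separated molecules, at B3LYP-D3(BJ)/def2-SVP, on that level's own geometries and harmonic frequencies, each gas ideal at 1 atm, 298.15 K. Three terms lead from the electronic barrier to the free energy of activation: zero-point energy, thermal enthalpy, and minus the temperature times the entropy, each as a change. This step has an electronic barrier of 63.8 kcal/mol; in free energy it stands at 79.2 kcal/mol: a correction of +15.4 kcal/mol. The entropy term alone comes to +15.5 kcal/mol: at the saddle point two molecules move as one unit, and free motion has turned into vibration. Four in five of 210 counted steps of the class show a correction from +12.6 kcal/mol to +15.5 kcal/mol, median +14.1 kcal/mol; this step's correction lies inside that range. For a further step of the class: its electronic barrier plus 14.1 kcal/mol, margin 1.5 kcal/mol: enough in at least four of five counted steps. Checked on this step itself: 77.9 kcal/mol from the rule, 79.2 kcal/mol from the calculation, a distance of 1.3 kcal/mol, inside the margin.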